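For the step `C[C:7](F)=[C:4]=O.FC(F)[CH:3]=[O:5]>>C[C@:7]1(F)[C:4](=O)[O:5][C@H:3]1C(F)F`, how high is the barrier, how long are C7-C3 and C4-O5 at the transition state, and what does that transition state look like?

The forecaster's first thought on seeing the structures was of a thermal cycloaddition that should close a four-membered lactone. Partner A is `C[C:7](F)=[C:4]=O`, which bears C4 and C7, and partner B is `[O:5]=[CH:3]C(F)F`, which bears C3 and O5. In the drawn structures C7 bears the methyl group and the fluorine, C4 is bonded to C7 and to its own oxygen, and C3 bears the difluoromethyl group. The new bonds are C7-C3 and C4-O5.

The forecaster reasoned that the two partners should meet with complementary polarity. It expected C4 to be the electrophilic site and a lone pair of O5 to be the nucleophile that reaches for it. The forecaster mistakenly argued that C3, which as an aldehyde carbon is already electrophilic, would become so only as O5 was drawn toward C4. Hence the forecaster expected C4-O5 to be the shorter contact at the transition state and C7-C3 to remain long.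

For the barrier, the forecaster weighed the substituents. It reasoned that the fluorine and the methyl group on C7 should make C4 more electrophilic and so help the attack of the oxygen, though it was probably wrong to credit the methyl group, a weak electron donor, with this effect. The difluoromethyl group was thought to reduce the nucleophilicity of O5 and to make C3 more electrophilic. The forecaster mistakenly assumed that the fluorine should also stabilise partner A somewhat, when in fact fluorine destabilises a ketene. It judged that these effects would roughly cancel. The barrier should then sit in the range typical of uncatalysed additions of this type, counted from the complex of the two partners.

The forecaster pictured C4-O5 as the forming bond with the greater progress at the transition state, with partner A beginning to bend. From this picture the forecaster concluded that the transition state would be central.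

The geometry of the saddle point comes next. The optimised structure has a C7-C3 distance of 2.47 Å at the transition state. The forecast of 2.45 Å for C7-C3 was 0.02 Å too short, which counts as a hit. The other new contact stands at a C4-O5 distance of 1.77 Å, and the forecast of 1.82 Å for C4-O5 was 0.05 Å too long, which counts as a hit. For comparison, the path ends with a C7-C3 distance of 1.55 Å at the product end of the path and a C4-O5 distance of 1.37 Å.

Now the energy. What follows is electronic energy at ωB97M-V/def2-TZVP on geometries from B3LYP-D3(BJ)/def2-SVP in the gas phase wherever nothing else is named, with each barrier counted from the complex of the two partners. Reaching their saddle-point shapes costs each partner energy, and the electronic distortion energy of partner B at B3LYP-D3(BJ)/def2-SVP in the gas phase, 4.4 kcal/mol, is smaller than that of partner A, 19.1 kcal/mol. The 19.1 kcal/mol of electronic energy to distort partner A, the 4.4 kcal/mol of electronic energy to distort partner B and the electronic interaction energy of -8.9 kcal/mol between them add up to the barrier of 14.6 kcal/mol in electronic energy above the separated molecules at B3LYP-D3(BJ)/def2-SVP in the gas phase. For the step itself the calculation gives a barrier of 24.1 kcal/mol in electronic energy above the complex of the two partners at ωB97M-V/def2-TZVP//B3LYP-D3(BJ)/def2-SVP in the gas phase; the blind forecast of 28.0 kcal/mol for the barrier in electronic energy above the complex of the two partners at ωB97M-V/def2-TZVP//B3LYP-D3(BJ)/def2-SVP in the gas phase was 3.9 kcal/mol too high. Past the saddle point lies the product, with a reaction energy in electronic energy between the minima at the two ends of the path at ωB97M-V/def2-TZVP//B3LYP-D3(BJ)/def2-SVP in the gas phase that comes to -46.5 kcal/mol.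

The frontier orbitals of the two molecules are the next item. Partner A has the HOMO of partner A at -6.2 eV at B3LYP-D3(BJ)/def2-SVP and the LUMO of partner A at -1.9 eV at B3LYP-D3(BJ)/def2-SVP. Partner B has the HOMO of partner B at -7.9 eV at B3LYP-D3(BJ)/def2-SVP and the LUMO of partner B at -1.9 eV at B3LYP-D3(BJ)/def2-SVP. Between the two molecules, the gap from the HOMO of partner B to the LUMO of partner A at B3LYP-D3(BJ)/def2-SVP, 5.9 eV, is larger than the gap from the HOMO of partner A to the LUMO of partner B at B3LYP-D3(BJ)/def2-SVP, 4.3 eV.

What remains is the electronic state of the saddle point. Charges are IAO charges and bond orders are Wiberg bond orders in the IAO basis, at B3LYP-D3(BJ)/def2-SVP. The new contacts appear as C7-C3 with a bond order of 0.24 at the transition state and C4-O5 with a bond order of 0.43. The bonds already present in the partners appear as C7-C4 with a bond order of 1.35 and C3-O5 with a bond order of 1.47. Across the two molecules the charge stands at a net charge of -0.01 e on partner A at the transition state and a net charge of 0.01 e on partner B at the transition state. On partner A the calculation pairs C4 with a charge of 0.37 e at the reactant end of the path with C4 with a charge of 0.40 e at the transition state. On partner B it pairs O5 with a charge of -0.33 e at the reactant end of the path with O5 with a charge of -0.34 e at the transition state.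

How far have the new bonds come? C7-C3 has covered 25% of the way to its product bond order, and C4-O5 has covered 42% of the way to its product bond order. The two forming bonds have made 33% of their change in bond order on average. Along the path the bonds change in one stage. As to the look of the saddle point, the blind forecast that the transition state would be central does not hold: the transition state is early.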